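`[CH:2]#[N+:8][S-:6].C[C:9](C)=[CH:5]c1c(F)c(F)c(F)c(F)c1F>>C[C:9]1(C)[S:6][N:8]=[CH:2][C@@H:5]1c1c(F)c(F)c(F)c(F)c1F`

`[CH:2]#[N+:8][S-:6].C[C:9](C)=[CH:5]c1ccc(Br)cc1>>C[C:9]1(C)[S:6][N:8]=[CH:2][C@H:5]1c1ccc(Br)cc1`

The two reactions drawn here belong to one class: read from left to right, each is a 1,3-dipolar cycloaddition of a nitrile sulfide to an alkene.

The nitrile sulfide is the same molecule in the pentafluorophenyl member and the 4-bromophenyl member: a three-atom chain of C2, N8 and S6, with a hydrogen on C2, a triple bond from C2 to N8, a formal plus charge on N8 and a formal minus charge on S6. The alkene has the same core in both members: C9 carries two methyl groups and is double-bonded to C5, and C5 carries one hydrogen and a benzene ring.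

In both reactions two bonds form, C2-C5 and S6-C9. C5-C9 drops to a single bond, and C2-N8, a triple bond on the left, is drawn as a double bond on the right. No bond is drawn as breaking outright.

The one group that changes is the ring on C5. It sits directly on a reacting atom, one that gains the new bond to C2. In the pentafluorophenyl member, all five remaining ring positions carry fluorine. In the 4-bromophenyl member, a single bromine stands opposite the point of attachment and the other four ring positions carry hydrogen. These halogens sit further off from the reacting atoms, on the ring itself.

Each product is a five-membered ring of C9, S6, N8, C2 and C5. S6 and N8 are bonded to each other, C9 keeps its two methyl groups, and C5 keeps its hydrogen and its benzene ring.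

The two barriers have the same kind of zero: the separated molecules; no lower barrier is named where the two lie within 1.0 kcal/mol; both kinds of energy rest on the geometries computed at B3LYP-D3(BJ)/def2-SVP, and the harmonic frequencies are computed there too; every barrier below is computed at B3LYP-D3(BJ)/def2-SVP in the gas phase; a free energy here means 298.15 K and an ideal gas at 1 atm for every molecule; the free energy, unlike the electronic energy, counts that two separate molecules give up free motion to reach one saddle point.

In electronic energy the barrier is 6.0 kcal/mol for the pentafluorophenyl member and 5.2 kcal/mol for the 4-bromophenyl member: the two lie 0.8 kcal/mol apart, too close to call.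

For the pentafluorophenyl member the barrier in free energy is 18.6 kcal/mol, for the 4-bromophenyl member it is 17.5 kcal/mol; the 4-bromophenyl member's is the lower by 1.1 kcal/mol.

The barriers move by +12.6 kcal/mol for the pentafluorophenyl member and by +12.3 kcal/mol for the 4-bromophenyl member between electronic energy and free energy; the 4-bromophenyl member's barrier less the pentafluorophenyl member's makes a gap of -0.8 kcal/mol before the change and of -1.1 kcal/mol after, a move of 0.3 kcal/mol.

Among 522 counted pairs that 364 reactions of the class form, barriers move by 13.0 kcal/mol in the median, gaps by 0.5 kcal/mol, each taken without its sign; in eight of ten pairs the gap moves by 1.0 kcal/mol at most; 284 of the pairs have a gap that is called in electronic energy: in free energy the order is kept in 229 of these, turned round in 1 and too close to call in 54; this pair is among those counted.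

For a further pair of this class, what the gap is in electronic energy serves as the estimate in free energy, and eight of ten stay within 1.0 kcal/mol of that; the barriers themselves move at least twice as far: 13.0 kcal/mol in the median against 0.5 kcal/mol; how true the harmonic treatment is lies outside these numbers.

The gap of this pair moves by 0.3 kcal/mol, which lies within the 1.0 kcal/mol that covers eight cases of ten; too close to call in electronic energy, the pair's order is called in free energy: the 4-bromophenyl member has the lower barrier.

How often such an estimate holds was counted on some computed cases of the class; for further cases it may hold less often.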